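`CCOC(=O)c1ccc(-[c:9]2[n:1][s:3][c:2](=O)[o:6]2)o1`

C9-O6 and S3-C2 are the two bonds that break in `CCOC(=O)c1ccc(-[c:9]2[n:1][s:3][c:2](=O)[o:6]2)o1>>CCOC(=O)c1ccc([C:9]#[N+:1][S-:3])o1.O=[C:2]=[O:6]`.

As drawn, from left to right, this step is a loss of carbon dioxide from a 1,3,4-oxathiazol-2-one to a nitrile sulfide.

What stands on the left? One molecule, `CCOC(=O)c1ccc(-[c:9]2[n:1][s:3][c:2](=O)[o:6]2)o1`: a furan with a substituent on each of the two carbons beside its ring oxygen. One substituent is an ethyl ester group. The other is a five-membered ring that runs C9, N1, S3, C2, O6 and back to C9, joined to the furan through C9. At C2 a carbonyl oxygen stands outside this ring.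

What stands on the right? Two molecules, `CCOC(=O)c1ccc([C:9]#[N+:1][S-:3])o1` and `O=[C:2]=[O:6]`. In `CCOC(=O)c1ccc([C:9]#[N+:1][S-:3])o1` a linear-drawn chain of C9, N1 and S3 takes the place of the five-membered ring on the furan, with a formal positive charge on N1 and a formal negative charge on S3. The molecule `O=[C:2]=[O:6]` is carbon dioxide, made of C2, O6 and the carbonyl oxygen.

Where does the ring divide? At C9-O6 and at S3-C2, the two cuts lying on either side of the O6 and C2 pair. One fragment holds C9, N1 and S3; the other holds C2 and O6 with the carbonyl oxygen.

Which bonds are new on the right? The drawing joins no two atoms that were apart on the left. C2-O6, drawn single in the ring, rises to a double bond. C9-N1, drawn double in the ring, rises to a triple bond.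

A single level serves throughout, B3LYP-D3(BJ)/def2-SVP in the gas phase, for geometries and harmonic frequencies too; in this class one molecule becomes two; both reaction energies are taken between the separate, relaxed molecules of the two sides, the reactant side's energy being taken off the product side's; each species counts as an ideal gas at 1 atm, 298.15 K.

For this step the calculation gives a reaction energy of 13.0 kcal/mol in electronic energy and of -0.9 kcal/mol in free energy: its correction is -13.9 kcal/mol.

By itself the entropy term is -12.5 kcal/mol: each of the two products has translation and rotation of its own, where the one reactant had a single share; beside the entropy term stands -1.4 kcal/mol of zero-point energy and thermal enthalpy.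

Across all classes, over 8,144 computed steps in which one molecule becomes two (none larger than 24 non-hydrogen atoms), the middle one of the corrections is -15.1 kcal/mol; four in five stay between -17.1 kcal/mol and -13.3 kcal/mol; where no class is known, take 15.1 kcal/mol off the electronic reaction energy and keep a margin of 2.0 kcal/mol. That margin comes from the steps counted, most of which lose a small molecule, and does not hold for every class: many steps that split a molecule take off about 18 kcal/mol.

Counting this class alone, 261 steps give a median correction of -14.0 kcal/mol, four in five between -14.4 kcal/mol and -13.8 kcal/mol; this step lies inside that range.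

For a further step of the class: take 14.0 kcal/mol off its electronic reaction energy to obtain the one in free energy; margin 0.4 kcal/mol, as far as that range reaches from the median; such a margin covers the correction alone and says nothing of how accurate either reaction energy is.

On this step the coarser rule gives -2.1 kcal/mol against -0.9 kcal/mol computed: 1.2 kcal/mol apart, inside the coarser rule's margin of 2.0 kcal/mol.

By the class's median, 13.0 kcal/mol less 14.0 kcal/mol, the estimate for this step is -1.0 kcal/mol: a gap of 0.1 kcal/mol to the computed -0.9 kcal/mol, inside the class's margin of 0.4 kcal/mol; the nearer estimate is the class's. B3LYP-D3(BJ)/def2-SVP puts this step's electronic reaction energy too low: on the same geometries ωB97M-V/def2-TZVP gives +22.0 kcal/mol. In free energy that makes +8.1 kcal/mol, which is uphill, not downhill.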